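Start with the drawing: `C[C:10]#[N+:4][CH-:1][C:5](C)=[C:7](C)[CH3:6]>>C/[CH:10]=[N:4]/[CH:1]=[C:5](/C)[C:7](C)=[CH2:6]`. On the left, C10 carries a methyl group and a triple bond to N4, which holds the formal plus charge. Next to N4, C1 holds the formal minus charge and one hydrogen, and it is joined to C5. C5 carries a methyl group and a double bond to C7. C7 carries two methyl groups, and one of them, C6, holds H6.

The step drawn here, read from left to right, is a [1,6] shift of hydrogen from a methyl group, cis to the dipole on the far carbon of the vinyl group, to the nitrile carbon of a C-vinyl nitrile ylide, giving a 2-azatriene.

The bookkeeping is short. H6-C6 breaks and H6-C10 forms. C6-C7 rises to a double bond, C7-C5 drops to a single bond, and C5-C1 rises to a double bond. C6 ends as a methylene end, and C10 ends with the former H6, its methyl group and a double bond to N4.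

Putting numbers on this needs one convention: the charges are IAO charges and the bond orders are of Wiberg's kind, in the IAO basis, at B3LYP-D3(BJ)/def2-SVP. Three things are open. How far has each bond to H6 come at the transition state? What is happening along the carbon chain at that point? What charge does H6 carry on its way across?

The optimised structure of the saddle point has lengths of 1.45 Å for H6-C10 and 1.29 Å for H6-C6 at the transition state. For scale, the two ends of the path carry an H6-C6 distance of 1.11 Å at the reactant end of the path and an H6-C10 distance of 1.11 Å at the product end of the path. The bonds to H6 show a bond order of 0.56 for H6-C6 at the transition state and a bond order of 0.37 for H6-C10. In terms of progress, H6-C6 has covered 41% of the way to its product bond order, and H6-C10 has covered 40% of the way to its product bond order. Comparing the two, at the transition state, H6-C6 and H6-C10 are about equally far along, and the calculation has a synchronicity of 0.98 at the transition state.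

Along the chain, the same structure holds a bond order of 1.25 for C6-C7 at the transition state, a bond order of 1.48 for C7-C5 and a bond order of 1.29 for C5-C1. On the whole path, the saddle point is central, and the path runs in one stage.

Now the charge on the travelling hydrogen. H6 has a charge of 0.13 e on H6 at the reactant end of the path and a charge of 0.12 e on H6 at the transition state. The carbon that receives it, C10, has a charge of -0.05 e on C10 at the reactant end of the path and a charge of 0.03 e on C10 at the transition state.

That leaves the cost of the step and where it ends. For the energies, unless something else is named, an energy here is an electronic energy at ωB97M-V/def2-TZVP on geometries from B3LYP-D3(BJ)/def2-SVP in the gas phase and a barrier is counted from the minimum at the reactant end of the path. The climb to the saddle point is a barrier that comes to 13.7 kcal/mol in electronic energy above the minimum at the reactant end of the path at ωB97M-V/def2-TZVP//B3LYP-D3(BJ)/def2-SVP in the gas phase. The step closes with a -26.6 kcal/mol reaction energy in electronic energy between the minima at the two ends of the path at ωB97M-V/def2-TZVP//B3LYP-D3(BJ)/def2-SVP in the gas phase.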